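Start with the groups on the reacting atoms in `[CH:6](N(C/C=C/c1c2c(ccc1)cccc2)C/C=C/c1c2c(cccc2)ccc1)C.C(OC)([CH:5]=[CH2:2])=O>>COC([CH:5][CH2:2][C@H:6](N(C/C=C/c1cccc2c1cccc2)C/C=C/c1c2c(cccc2)ccc1)C)=O`. C6 carries a methyl group and the nitrogen, and that nitrogen bears two arms, each ending in a naphthalene ring. C2 is the methylene end of the alkene, and its neighbour C5 carries the ester group. As drawn, the step is an attack of a carbon radical on an alkene that bears an acceptor group. Which bonds change? C6-C2 forms, and C2-C5 drops to a single bond.

What would you expect from the structures alone? The forecaster reasoned that the nitrogen lone pair should make the radical at C6 strongly nucleophilic. The forecaster argued that the polar match with the acrylate should be very favourable and that the addition should release energy. It concluded that the transition state should be early, with the forming bond long. The forecaster also expected the free energy barrier to lie above the electronic one, since soft modes between the partners should stiffen at the saddle point.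

Now turn to the calculation. Energies and geometries were produced by a neural network potential named OrbMol v2. Throughout, energies are gas-phase free energy (low modes after Grimme, at 298 K and 1 atm), counted from the partners' complex.

How long is the forming bond at the transition state? The calculation returns C6-C2 measuring 2.54 Å at the transition state, beside C2-C5 measuring 1.35 Å at the saddle point. On that first distance, the forecast of 2.33 Å for C6-C2 lay 0.21 Å too short. The alkene bond on either side of that picture gives C2-C5 of length 1.32 Å at the reactant end of the path and C2-C5 measuring 1.47 Å at the end of the path.

How high is the climb? The step needs a 2.6 kcal/mol barrier. The blind forecast of 7.0 kcal/mol for the barrier turned out 4.4 kcal/mol too high. And where does the step finish? The computation gives a reaction energy that comes to -13.6 kcal/mol between the minima at either end. The start is one located arrangement of the partners, in one conformer, which need not be the lowest. The potential mimics ωB97M-V/def2-TZVPD.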